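`CC[C:4]([CH2:8][O:2][CH:1]=[CH2:6])=[CH2:7]`

An ethyl group sits on C4, the middle carbon of the three-carbon unit C8, C4, C7 in `CC[C:4]([CH2:8][O:2][CH:1]=[CH2:6])=[CH2:7]`, and it is the one substituent on the reacting atoms. C4 carries two further carbons. C7 is a terminal methylene carbon, joined to C4 by a double bond. C8 is a methylene carbon, joined to C4 by a single bond, and it carries the ether oxygen O2. On its other side, O2 is bonded to C1, a carbon with one hydrogen. C1 shares a double bond with C6, a second terminal methylene carbon. The molecule is therefore an open-chain ether with a carbon-carbon double bond on each side of the oxygen. Read along the chain, the atoms run C6, C1, O2, C8, C4, C7, and both ends of this sequence are methylene carbons.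

In the reaction these two ends are joined: the new bond C6-C7 forms, and O2-C8 breaks in the same step. The reacting atoms form a ring of six atoms at the transition state, with the shape of a chair. Around this ring, C1-O2 rises to a double bond and C8-C4 rises to a double bond, while C6-C1 drops to a single bond and C4-C7 drops to a single bond. The product, `CC[C:4](=[CH2:8])[CH2:7][CH2:6][CH:1]=[O:2]`, is an open-chain aldehyde, an isomer of the reactant. C1 keeps its hydrogen and, with O2, is now the aldehyde group at the end of the chain. C6 and C7 are two adjacent methylene links between this group and C4. The ethyl group remains on C4, which now bears C8 as a terminal methylene group.

A card of this reaction's class is counted over 55 reactions that we have computed ourselves, each with a path that joins its two ends; each is, as drawn, a Claisen-type [3,3]-sigmatropic rearrangement of an allyl vinyl or allyl aryl ether, sulfide or amine; all of them are computed here along the path that passes through a chair-shaped saddle point, and start from a 5-substituted allyl vinyl ether. Energies are electronic energies at ωB97M-V/def2-TZVP//B3LYP-D3(BJ)/def2-SVP in the gas phase; a barrier counts from the minimum at the reactant end of the path. From 26.8 kcal/mol to 32.8 kcal/mol run the middle eight tenths of the card's barriers; the median of all is 30.3 kcal/mol. With each member left out in turn, the median of the others misses its barrier by 1.9 kcal/mol on the mean and comes within two kcal/mol for 62% of them. This reaction's own estimate, made without it, is 30.3 kcal/mol. Calculated, the barrier is 32.8 kcal/mol. This barrier lies at the upper edge of the span in which eight of ten of the card's barriers lie. The estimate is 2.5 kcal/mol too low; this miss is larger than the card's mean error, 1.9 kcal/mol. At the saddle point, for C6-C7 the card's middle eight tenths run from 2.24 Å to 2.38 Å, the card's estimate is 2.32 Å, the calculated length 2.34 Å; for O2-C8 the card's middle eight tenths run from 1.82 Å to 1.93 Å, the card's estimate is 1.90 Å, the calculated length 1.93 Å. By how far its bonds have changed, this is a central transition state.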